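The forecaster thought first of the six-membered ring in `O=[S@@:1]1[CH2:6][CH:3]=[CH:8][C@H:9](Cc2ccccc2)[O:4]1>>O=[S:1]=[O:4].c1ccc(C/[CH:9]=[CH:8]\[CH:3]=[CH2:6])cc1`. As drawn, from left to right, this step is a retro-hetero-Diels-Alder loss of sulfur dioxide from a sultine to a diene.

What does the drawing itself say? The ring runs through S1, C6, C3, C8, C9 and O4, with the benzyl group on C9 and a doubly bonded oxygen on S1. The double bond of the ring lies between C3 and C8. C6-S1 and C9-O4 break. The products are `O=[S:1]=[O:4]` and `[CH2:6]=[CH:3]/[CH:8]=[CH:9]\Cc1ccccc1`. C3-C8 drops to a single bond, C6-C3 and C8-C9 rise to double bonds, and O4-S1 rises to a double bond.

How high should the climb be? The forecaster reasoned that the release of a small stable gas and the gain of diene conjugation would drive the step. The forecaster judged that the bonds to sulfur should be weak and that the departing fragment should be well stabilised. From these thoughts the forecaster inferred one figure for the barrier.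

How long should the two breaking bonds be at the transition state? The forecaster thought of the carbon-sulfur bond as the longer and softer of the two. It expected that bond to stretch further in absolute length. It also expected both bonds to extend by similar fractions of their starting lengths. From this the forecaster inferred a length for each bond.

Where on the path should the transition state lie? The forecaster pictured the two cleavages as essentially synchronous. Similar fractions would put the transition state near the middle of the path.

What stretch does the calculation give the carbon-sulfur bond? The path opens with C6-S1 at 1.85 Å at the reactant end of the path and reaches the saddle point with C6-S1 at 2.34 Å at the transition state. The forecast of 2.35 Å for C6-S1 was 0.01 Å too long, which counts as a hit.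

And the carbon-oxygen bond? The optimised structures carry C9-O4 at 1.44 Å at the reactant end of the path and C9-O4 at 1.99 Å at the transition state. The forecast of 2.05 Å for C9-O4 was 0.06 Å too long, which counts as a hit. The guess that the carbon-sulfur bond would stretch further did not hold, though: it stays the longer bond, but the carbon-oxygen bond lengthens more.

Bond orders and charges come next: charges are IAO charges and bond orders are Wiberg bond orders in the IAO basis, at B3LYP-D3(BJ)/def2-SVP. What has become of the remaining bonds of the ring? Along the carbon chain the saddle point shows C6-C3 with a bond order of 1.41 at the transition state, C8-C9 with a bond order of 1.35 and C3-C8 with a bond order of 1.46. Between sulfur and oxygen the same structure has O4-S1 with a bond order of 1.13.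

How far have the two breaking bonds come? The bond order of C6-S1 at the transition state, 0.39, and that of C9-O4, 0.37, are about the same. C6-S1 stands at 56% of its change in bond order at the transition state, and C9-O4 stands at 60% of its change in bond order. The two breaking bonds have made 58% of their change in bond order on average, with a synchronicity of 0.96 at the transition state. The blind forecast that the transition state would be central holds: the saddle point is central.

Does the path pause anywhere? Along the path the bonds change in one stage.

What happens to the charges on the two atoms of the sulfur-oxygen link? On the ring oxygen the path opens with a charge of -0.57 e on O4 at the reactant end of the path, and the saddle point carries a charge of -0.68 e on O4 at the transition state. On sulfur the path opens with a charge of 1.25 e on S1 at the reactant end of the path, and the saddle point carries a charge of 1.24 e on S1 at the transition state.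

What remains is the energy of the step. What follows is electronic energy at B3LYP-D3(BJ)/def2-TZVP on geometries from B3LYP-D3(BJ)/def2-SVP in the gas phase wherever nothing else is named, with each barrier counted from the reactant at its lowest located minimum. The transition state computed for this step is the exo one. For the whole step the calculation arrives at a reaction energy of 6.2 kcal/mol in electronic energy between the separate, relaxed molecules of the two sides at B3LYP-D3(BJ)/def2-TZVP//B3LYP-D3(BJ)/def2-SVP in the gas phase. And how high is the climb? It comes out as a 20.5 kcal/mol barrier in electronic energy above the reactant at its lowest located minimum at B3LYP-D3(BJ)/def2-TZVP//B3LYP-D3(BJ)/def2-SVP in the gas phase. The blind forecast of 28.0 kcal/mol for the barrier in electronic energy above the reactant at its lowest located minimum at B3LYP-D3(BJ)/def2-TZVP//B3LYP-D3(BJ)/def2-SVP in the gas phase was 7.5 kcal/mol too high. B3LYP-D3(BJ)/def2-TZVP puts this step's barrier too low: on the same geometries ωB97M-V/def2-TZVP gives 31.5 kcal/mol. ωB97M-V/def2-TZVP also gives this step a reaction energy of +11.4 kcal/mol, though it may overshoot there.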